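What happens, atom by atom, when these two molecules become one?

Start with the groups at the reacting atoms, as the drawing has them: `[F:7][C:4][Cl:2].C[SiH:8](C)c1cccc(C(F)(F)F)c1>>C[Si:8](C)(c1cccc(C(F)(F)F)c1)[C@H:4]([F:7])[Cl:2]`.

The step drawn here, read from left to right, is an insertion of a singlet carbene into the Si-H bond of a hydrosilane.

The left-hand molecule, `[F:7][C:4][Cl:2]`, is the carbene: its carbon, C4, bears fluorine F7 and chlorine Cl2, carries no hydrogen, and is bonded to two atoms in all. The right-hand molecule, `C[SiH:8](C)c1cccc(C(F)(F)F)c1`, is the hydrosilane: its silicon, Si8, bears hydrogen H8, two methyl groups and an aryl ring. That ring is a benzene ring of six carbons, and a trifluoromethyl group stands on it in the meta position, with one ring carbon between the carbon bonded to Si8 and the carbon bearing the group.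

On the product side stands a single molecule, `C[Si:8](C)(c1cccc(C(F)(F)F)c1)[C@H:4]([F:7])[Cl:2]`. Two bonds are new there: C4-Si8, which joins the carbene carbon to the silicon, and C4-H8, which places the former silane hydrogen on that carbon. One bond is gone: Si8-H8. Silicon Si8 has four bonds on each side of the step, with C4 in the place of H8. Carbon C4 now has four different atoms bonded to it, silicon, hydrogen, fluorine and chlorine, and it is drawn as a stereocentre with one definite configuration.

For both reaction energies the reactant side's energy is taken off the product side's: a difference between the separate, relaxed molecules of the two sides; the class is one in which two molecules become one; a single level serves throughout, B3LYP-D3(BJ)/def2-SVP in the gas phase, for geometries and harmonic frequencies too; the free energies refer to 298.15 K and to ideal gases at 1 atm each; by the entropy term is meant minus the temperature times the step's change of entropy: plus where entropy falls, minus where it rises. This step's reaction energy is -75.5 kcal/mol in electronic energy and -58.4 kcal/mol in free energy: a correction of +17.1 kcal/mol. The entropy term alone comes to +12.8 kcal/mol: the product is one molecule where two moved and turned freely, and that motion is now vibration; what is left of the correction, +4.3 kcal/mol, is zero-point energy and thermal enthalpy. Across all classes, over 30,148 computed steps in which two molecules become one (none larger than 28 non-hydrogen atoms), the correction has a median of +18.1 kcal/mol, and four in five lie between +16.0 kcal/mol and +19.8 kcal/mol; where no class is known, the rule by the count of molecules serves: add 18.1 kcal/mol to the electronic reaction energy and keep a margin of 2.1 kcal/mol. That margin comes from the classes counted, most of them cycloadditions, and does not hold for every class: many steps that join two molecules add only about 15 kcal/mol. For the 41 steps counted in this class alone the correction has a median of +16.6 kcal/mol and spans +15.4 kcal/mol to +18.3 kcal/mol in four cases of five; this step's own correction lies inside that range. With the class known, add 16.6 kcal/mol to a further step's electronic reaction energy to get the one in free energy, with a margin of 1.7 kcal/mol, which is that range's greatest distance from the median and holds at least four in five of the counted corrections; the margins told here describe the correction's spread, not the reaction energy's accuracy. For this step the count of molecules alone leads to -57.4 kcal/mol, the calculation to -58.4 kcal/mol: a gap of 1.0 kcal/mol, inside the count's margin of 2.1 kcal/mol. The class's rule, worked likewise: -75.5 kcal/mol plus 16.6 kcal/mol gives -58.9 kcal/mol, and that lies 0.5 kcal/mol from the computed -58.4 kcal/mol, inside the class's margin of 1.7 kcal/mol; of the two the class's rule lands nearer.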